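Which bonds change in the step `CC(=O)OC[S:9]C.C1CC1[C:1](=[O:2])[O:6][OH:5]>>CC(=O)OC[S@:9](C)=[O:5].C1CC1[C:1]([OH:2])=[O:6]`, and what does its barrier come to?

The step drawn here, read from left to right, is an oxidation of a sulfide or thiophene at sulfur by a peracid.

S9-O5 and H5-O2 have to be made, and O5-H5 and O5-O6 have to be broken. The bond orders of two further bonds change as well, O6-C1 and C1-O2, and both of these lie inside the peracid.

The sulfide is `C[S:9]COC(C)=O`. Its S9 carries two carbon substituents and no oxygen: on one side a methyl group, on the other a methylene group. That methylene carbon is bonded to the ester oxygen of an acetate group, so an oxygen atom stands one carbon away from S9. S9 is the one reacting atom of this molecule.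

The peracid is `[O:2]=[C:1]([O:6][OH:5])C1CC1`. C1 is attached to a cyclopropane ring of three carbon atoms, has a double bond to O2 and a single bond to O6. O6 is joined to O5 and O5 to H5, which gives the peroxide link with its hydrogen at the far end. All five atoms of the chain O2, C1, O6, O5, H5 belong to this one molecule.

In the step, O5 is lost from O6 and gains S9 as its new partner. H5 is lost from O5 and ends on O2. C1-O2 drops to a single bond and O6-C1 rises to a double bond. The acetate group, the methyl group and the cyclopropane ring stand outside the list of changing bonds, and neither side carries a formal charge as drawn.

New in the products are these: `CC(=O)OC[S@:9](C)=[O:5]` is a sulfoxide, with O5 on S9, drawn as a double bond, and a defined configuration at S9. `[O:6]=[C:1]([OH:2])C1CC1` is a carboxylic acid, with the former H5 on O2 and O6 as its carbonyl oxygen.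

Counted from the separated molecules; in this class two molecules meet at the saddle point; all at B3LYP-D3(BJ)/def2-SVP, geometries and harmonic frequencies too, as ideal gases at 298.15 K and 1 atm each.

The Gibbs free energy of activation is the electronic barrier plus the changes in zero-point energy and thermal enthalpy, plus the entropy term, which is minus the temperature times the change in entropy.

This reaction's barrier: 2.2 kcal/mol in electronic energy, 15.0 kcal/mol in free energy; the correction is +12.8 kcal/mol.

The entropy term alone comes to +13.0 kcal/mol: at the saddle point two molecules move as one unit, and free motion has turned into vibration.

Four in five of 69 counted reactions of the class show a correction from +9.8 kcal/mol to +11.9 kcal/mol, median +10.5 kcal/mol; here it lies over that range.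

What to try on a further reaction of the class: add 10.5 kcal/mol, allow a margin of 1.4 kcal/mol; at least four cases in five stayed inside that.

Here: 2.2 kcal/mol plus 10.5 kcal/mol makes 12.7 kcal/mol, against 15.0 kcal/mol computed: 2.3 kcal/mol apart, outside the margin.

How often such an estimate holds was counted on some computed cases of the class; for further cases it may hold less often.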